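`C=C[N:8]=[N+:9]=[N-:7].CCC/[CH:2]=[CH:5]\C`

A vinyl group sits on N8, the nitrogen of the azide that carries a substituent, and N7 is the bare terminal nitrogen. On the alkene, C2 bears a propyl group and C5 a methyl group, and each of these carbons keeps one hydrogen. The step as drawn is `C=C[N:8]=[N+:9]=[N-:7].CCC/[CH:2]=[CH:5]\C>>C=C[N:8]1[N:9]=[N:7][C@H:5](C)[C@@H:2]1CCC`. As drawn, from left to right, this step is a 1,3-dipolar cycloaddition of an azide to an alkene.

What must change? Two bonds form, N8-C2 and N7-C5. C2-C5 drops to a single bond. N8-N9 drops to a single bond too. The product holds a ring of five atoms: N8, N9, N7, C5 and C2.

Where do the structures come from? The saddle point and the minima on both sides were optimised at B3LYP-D3(BJ)/def2-SVP, and each other level named here is a single point on those geometries. Three questions are open. How high is the barrier at each level? What reaction energy does each level give? By how much does each barrier differ from the one at the geometry's own level?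

The setting, unless another is named: electronic energy, B3LYP-D3(BJ)/def2-SVP, the gas phase, with a barrier measured from the separated molecules.

Take the barrier. For the optimised saddle point, the calculation finds a barrier that comes to 13.6 kcal/mol in electronic energy above the separated molecules at B3LYP-D3(BJ)/def2-SVP in the gas phase. The first single point returns a barrier that comes to 20.2 kcal/mol in electronic energy above the separated molecules at B3LYP/def2-SVP//B3LYP-D3(BJ)/def2-SVP in the gas phase. The second single point yields a barrier that comes to 19.3 kcal/mol in electronic energy above the separated molecules at M06-2X/6-311+G(d,p)//B3LYP-D3(BJ)/def2-SVP in the gas phase.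

Now the reaction energies, on the way to `C=CN1N=N[C@H](C)[C@@H]1CCC`. The geometry's own level has a reaction energy that comes to -30.8 kcal/mol in electronic energy between the separate, relaxed molecules of the two sides at B3LYP-D3(BJ)/def2-SVP in the gas phase. The first single point returns a reaction energy that comes to -22.7 kcal/mol in electronic energy between the separate, relaxed molecules of the two sides at B3LYP/def2-SVP//B3LYP-D3(BJ)/def2-SVP in the gas phase. The second single point yields a reaction energy that comes to -35.3 kcal/mol in electronic energy between the separate, relaxed molecules of the two sides at M06-2X/6-311+G(d,p)//B3LYP-D3(BJ)/def2-SVP in the gas phase.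

That leaves the shifts in the barrier. What does the dispersion term do here? At B3LYP-D3(BJ)/def2-SVP, in electronic energy, the D3(BJ) dispersion term lowers the barrier, counted from the separated molecules, by 6.6 kcal/mol. And what of the second single point, whose level differs in both functional and basis set? With B3LYP-D3(BJ)/def2-SVP as the reference, M06-2X/6-311+G(d,p)//B3LYP-D3(BJ)/def2-SVP gives a barrier, counted from the separated molecules, that is 5.7 kcal/mol higher, in electronic energy in the gas phase.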